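Student: In `C[C@H](C(F)F)[CH:3]=[O+:5][BH3-:9]>>C[C@H](C(F)F)[CH2:3][O:5][BH2:9]`, which bonds have to be made and which have to be broken?

Tutor: The bond H9-C3 has to be made, and B9-H9 has to be broken. As drawn, from left to right, this step is a hydride shift from boron to carbon in the Lewis adduct of a borane and a carbonyl compound. Take the left side. B9 carries three hydrogens, H9 among them, and a formal negative charge. It is bonded to O5, which carries a formal positive charge and a double bond to C3. C3 carries one hydrogen and is bonded to a stereocentre that bears a methyl group and a difluoromethyl group. The molecule on the right side is neutral. H9 is now the second hydrogen on C3, which makes C3 a methylene carbon. B9 carries two hydrogens and no formal charge. C3-O5 drops to a single bond, and O5 links C3 and B9 through two single bonds.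

Each reaction energy is taken between the reactant and the product, each at its lowest located minimum; one set of geometries, optimised at B3LYP-D3(BJ)/def2-SVP, serves both levels; the energies are electronic, in the gas phase. The reaction energy of this step is -44.2 kcal/mol at M06-2X/def2-TZVP, -41.8 kcal/mol at ωB97M-V/def2-TZVP; that is a shift of +2.4 kcal/mol. In this class, with 253 steps counted, the shift has a median of +2.2 kcal/mol, eight of ten from +1.8 kcal/mol to +2.6 kcal/mol; this step, one of those counted, lies inside that span. As to a further step of the class, add 2.2 kcal/mol to the value at M06-2X/def2-TZVP, and the result estimates its reaction energy at ωB97M-V/def2-TZVP, allowing 0.4 kcal/mol (how far the span above reaches from its median); that margin is on the change of level alone. Applied to this step, the rule turns -44.2 kcal/mol into -42.0 kcal/mol (plus 2.2 kcal/mol); at ωB97M-V/def2-TZVP the calculation gives -41.8 kcal/mol; the difference, 0.2 kcal/mol, is inside the margin.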